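`C/[N:6]=[N+:4](\C)[N-:3]c1ccc(F)cc1.C[C:5]#[CH:2]>>C[N:6]1[N:4](C)[N:3](c2ccc(F)cc2)[CH:2]=[C:5]1C`

`C/[N:6]=[N+:4](\C)[N-:3]c1ccccc1.C[C:5]#[CH:2]>>C[N:6]1[N:4](C)[N:3](c2ccccc2)[CH:2]=[C:5]1C`

The pair shown is made of two reactions of a single class: from left to right as drawn, a 1,3-dipolar cycloaddition of an azimine to an alkyne each time.

The 4-fluorophenyl member and the phenyl member share one alkyne on the left-hand side, with a methyl group on C5 and a hydrogen on C2, and the same chain of three nitrogens in the azimine beside it: N6 carries a methyl group and is double-bonded to N4, N4 carries a methyl group and a formal positive charge, and N3 carries a formal negative charge and an aryl ring. On the right-hand side each member has one neutral molecule, a ring of five atoms in the sequence N6, N4, N3, C2, C5. Two bonds are new in it: N6-C5 forms at one end of the nitrogen chain and N3-C2 forms at the other. No pair of atoms bonded on the left-hand side is parted on the right-hand side. N6-N4 drops to a single bond, the triple bond C5-C2 stands as a double bond in the ring, and the formal charges on N4 and N3 are absent. The one group that is changed is the aryl ring on N3: 4-fluorophenyl in the 4-fluorophenyl member, phenyl in the phenyl member. On both sides of each reaction this ring is bonded directly to N3, an atom that gains a bond. The fluorine stands further off, on the ring carbon opposite the one bonded to N3, where the phenyl member has a hydrogen.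

What is compared throughout is the electronic reaction energy at B3LYP-D3(BJ)/def2-SVP; either member's reaction energy is a difference between the separate, relaxed molecules of the two sides: right-hand side less left-hand side; a difference of 1.0 kcal/mol or less is too close to call; above that, the lower reaction energy is the more negative or less positive one; the structures of reactants and products were optimised once, in the gas phase, and both media use them. In the gas phase the 4-fluorophenyl member shows a reaction energy of -54.3 kcal/mol, the phenyl member one of -65.6 kcal/mol, so that the phenyl member lies 11.3 kcal/mol lower. The 4-fluorophenyl member's reaction energy in a conductor-like polarizable continuum model of toluene amounts to -51.7 kcal/mol, the phenyl member's to -61.0 kcal/mol: the phenyl member is lower in reaction energy by 9.3 kcal/mol. On paper, the phenyl member's reaction forwards and the 4-fluorophenyl member's backwards add up to an exchange, whose energy is the phenyl member's reaction energy less the 4-fluorophenyl member's. From the gas phase to the conductor-like model of toluene, +2.6 kcal/mol is the shift of the 4-fluorophenyl member's reaction energy and +4.6 kcal/mol that of the phenyl member's; with its sign, the difference is -11.3 kcal/mol before and -9.3 kcal/mol after the change, 2.0 kcal/mol apart. The count for this class covers 570 pairs built from 377 reactions: a pair's difference changes by a median of 0.8 kcal/mol, against 3.7 kcal/mol for a reaction energy alone, both as sizes; in eight pairs out of ten the change is 1.7 kcal/mol or less; for the 447 pairs that can be ranked in the gas phase, the ranking in the conductor-like model of toluene is the same in 423, reversed in none and too close to call in 24; this pair is part of that count. Looking ahead to the next pair of this class, the difference in the conductor-like model of toluene can be put equal to the one in the gas phase, a rule that is off by 1.7 kcal/mol or less eight times out of ten; the lower member stays the lower in 423 of 447 pairs that can be ranked; for a single reaction energy the median shift is 3.7 kcal/mol, two times the difference's 0.8 kcal/mol or more; the 1.7 kcal/mol reflects how the differences scatter, not how accurate the continuum model is. For this pair the rule is off by 2.0 kcal/mol, a miss outside the 1.7 kcal/mol that covers eight pairs in ten; in the gas phase as in the conductor-like model of toluene, the lower reaction energy belongs to the phenyl member.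

How often such an estimate holds was counted on some computed cases of the class; for further cases it may hold less often.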